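Let us start with the bonds, class. In `C/[CH:4]=[CH:1]/[CH2:13][O:8][c:10]1[cH:3][cH:6][c:11](Br)[cH:12][cH:2]1` one bond has to be made and one has to be given up: C3-C4 forms, and O8-C13 breaks. Look at where these atoms sit. C13 is the methylene carbon on the ether oxygen O8, C1 and C4 are the two alkene carbons next to it, C4 carries the methyl group, and C3 is the ring carbon beside C10, the carbon that holds the oxygen.

What else has to change in the drawing? C10-O8 rises to a double bond, and C13-C1 rises to a double bond, while C1-C4 drops to a single bond. You arrive at `C[C@@H:4]([CH:1]=[CH2:13])[C@@H:3]1[C:10](=[O:8])[CH:2]=[CH:12][C:11](Br)=[CH:6]1`, a ketone in a six-membered ring, with C3 and C4 as two new stereocentres side by side.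

What shape do the reacting atoms take at the saddle point? A chair. The saddle point and the minima on both sides were optimised at B3LYP-D3(BJ)/def2-SVP; each of the other levels is a single point on those geometries.

Now you need a convention for the energies: barriers are counted from the reactant at its lowest located minimum; unless something else is named they are given in electronic energy, in the gas phase, at B3LYP-D3(BJ)/def2-SVP.

How does the barrier of this step differ when you leave the level of the geometries? Take the other levels one by one, and hear the shifts before the barriers themselves. With the other small basis set, in electronic energy in the gas phase, the change from B3LYP-D3(BJ)/def2-SVP to B3LYP-D3(BJ)/6-31G(d)//B3LYP-D3(BJ)/def2-SVP lowers the barrier, counted from the reactant at its lowest located minimum, by 1.5 kcal/mol. With the triple-zeta basis set, in electronic energy in the gas phase, the change from B3LYP-D3(BJ)/def2-SVP to B3LYP-D3(BJ)/def2-TZVP//B3LYP-D3(BJ)/def2-SVP lowers the barrier, counted from the reactant at its lowest located minimum, by 1.9 kcal/mol. Then change the functional as well: in electronic energy in the gas phase, the change from B3LYP-D3(BJ)/def2-SVP to PBE0-D3(BJ)/def2-TZVP//B3LYP-D3(BJ)/def2-SVP raises the barrier, counted from the reactant at its lowest located minimum, by 2.0 kcal/mol. For the remaining level, in electronic energy in the gas phase, the change from B3LYP-D3(BJ)/def2-SVP to ωB97M-V/def2-TZVP//B3LYP-D3(BJ)/def2-SVP raises the barrier, counted from the reactant at its lowest located minimum, by 6.2 kcal/mol.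

And how high is the barrier itself in each case? In the same order of levels, the barrier in electronic energy above the reactant at its lowest located minimum in the gas phase, always with the saddle point and the minima on both sides as optimised at B3LYP-D3(BJ)/def2-SVP, comes to 33.9 kcal/mol at B3LYP-D3(BJ)/def2-SVP, 32.4 kcal/mol at B3LYP-D3(BJ)/6-31G(d), 31.9 kcal/mol at B3LYP-D3(BJ)/def2-TZVP, 35.9 kcal/mol at PBE0-D3(BJ)/def2-TZVP and 40.1 kcal/mol at ωB97M-V/def2-TZVP.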